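How much does the barrier for opening this four-membered ring depend on the level of theory?

Let us take it slowly, and start with the reactant, `CC(=O)[N:3]1[CH2:8][CH:5]=[C:2]1c1ccccc1Cl`. N3 carries an acetyl group, and its neighbour C2 carries a benzene ring with a chlorine beside the point of attachment. C8, the other neighbour of N3, is a methylene carbon, and C5 holds one hydrogen. The ring as drawn has four members. The step as drawn is `CC(=O)[N:3]1[CH2:8][CH:5]=[C:2]1c1ccccc1Cl>>CC(=O)/[N:3]=[C:2](\c1ccccc1Cl)[CH:5]=[CH2:8]`. The step drawn here, read from left to right, is a ring opening of N-acyl-2-azetines to N-acyl-1-azadienes.

Compare the two sides of the drawing. N3-C8 breaks, and the ring opens. N3-C2 rises to a double bond, C5-C8 rises to a double bond, and C2-C5 drops to a single bond.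

The saddle point and the minima on both sides were optimised at B3LYP-D3(BJ)/def2-SVP, and each other level here is a single point on those geometries. How high is the barrier at the geometry's own level, and what does each other level give for the barrier and the reaction energy?

For the numbers that come now, unless something else is named, barriers are counted from the reactant at its lowest located minimum and given in electronic energy, in the gas phase, at B3LYP-D3(BJ)/def2-SVP. The calculation gives a barrier of 38.5 kcal/mol at B3LYP-D3(BJ)/def2-SVP in the gas phase, in electronic energy, above the reactant at its lowest located minimum. For the whole step it has a reaction energy of -10.1 kcal/mol at B3LYP-D3(BJ)/def2-SVP in the gas phase, in electronic energy, between the reactant and the product, each at its lowest located minimum.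

Turn to B3LYP/def2-SVP, the same basis set with the dispersion term left out, and here we find a barrier of 39.6 kcal/mol at B3LYP/def2-SVP//B3LYP-D3(BJ)/def2-SVP in the gas phase, in electronic energy, above the reactant at its lowest located minimum. The whole step comes to a reaction energy of -8.1 kcal/mol at B3LYP/def2-SVP//B3LYP-D3(BJ)/def2-SVP in the gas phase, in electronic energy, between the reactant and the product, each at its lowest located minimum. What is the dispersion term's part in the barrier? At B3LYP-D3(BJ)/def2-SVP, in electronic energy, the D3(BJ) dispersion term lowers the barrier, counted from the reactant at its lowest located minimum, by 1.1 kcal/mol.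

Now take M06-2X/6-311+G(d,p), whose single point has a barrier of 39.0 kcal/mol at M06-2X/6-311+G(d,p)//B3LYP-D3(BJ)/def2-SVP in the gas phase, in electronic energy, above the reactant at its lowest located minimum. For the whole step there is a reaction energy of -11.2 kcal/mol at M06-2X/6-311+G(d,p)//B3LYP-D3(BJ)/def2-SVP in the gas phase, in electronic energy, between the reactant and the product, each at its lowest located minimum. With B3LYP-D3(BJ)/def2-SVP as the reference, M06-2X/6-311+G(d,p)//B3LYP-D3(BJ)/def2-SVP moves the barrier, counted from the reactant at its lowest located minimum, by no more than 0.5 kcal/mol, in electronic energy in the gas phase: the two values count as about the same.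

Keep that name and change the basis set, and you reach M06-2X/def2-TZVP, whose single point has a barrier of 39.9 kcal/mol at M06-2X/def2-TZVP//B3LYP-D3(BJ)/def2-SVP in the gas phase, in electronic energy, above the reactant at its lowest located minimum. Beside it stands a reaction energy of -10.2 kcal/mol at M06-2X/def2-TZVP//B3LYP-D3(BJ)/def2-SVP in the gas phase, in electronic energy, between the reactant and the product, each at its lowest located minimum. With B3LYP-D3(BJ)/def2-SVP as the reference, M06-2X/def2-TZVP//B3LYP-D3(BJ)/def2-SVP gives a barrier, counted from the reactant at its lowest located minimum, that is 1.4 kcal/mol higher, in electronic energy in the gas phase.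

The last name is ωB97X-D/6-311+G(d,p), and with it comes a barrier of 38.7 kcal/mol at ωB97X-D/6-311+G(d,p)//B3LYP-D3(BJ)/def2-SVP in the gas phase, in electronic energy, above the reactant at its lowest located minimum. The whole step stands at a reaction energy of -10.7 kcal/mol at ωB97X-D/6-311+G(d,p)//B3LYP-D3(BJ)/def2-SVP in the gas phase, in electronic energy, between the reactant and the product, each at its lowest located minimum. With B3LYP-D3(BJ)/def2-SVP as the reference, ωB97X-D/6-311+G(d,p)//B3LYP-D3(BJ)/def2-SVP moves the barrier, counted from the reactant at its lowest located minimum, by no more than 0.2 kcal/mol, in electronic energy in the gas phase: the two values count as about the same.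

One basis set remains for that name, in ωB97X-D/def2-SVP, whose single point has a barrier of 42.7 kcal/mol at ωB97X-D/def2-SVP//B3LYP-D3(BJ)/def2-SVP in the gas phase, in electronic energy, above the reactant at its lowest located minimum. For the whole step we read a reaction energy of -6.2 kcal/mol at ωB97X-D/def2-SVP//B3LYP-D3(BJ)/def2-SVP in the gas phase, in electronic energy, between the reactant and the product, each at its lowest located minimum. With B3LYP-D3(BJ)/def2-SVP as the reference, ωB97X-D/def2-SVP//B3LYP-D3(BJ)/def2-SVP gives a barrier, counted from the reactant at its lowest located minimum, that is 4.2 kcal/mol higher, in electronic energy in the gas phase.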